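Bonds made and broken in `C[N:4]([C:1](C(F)F)=[O:8])[Si:5](C)(C)C>>C/[N:4]=[C:1](\C(F)F)[O:8][Si:5](C)(C)C`: Si5-O8 forms and Si5-N4 breaks. In the same step N4-C1 rises to a double bond and C1-O8 drops to a single bond.

As drawn, from left to right, this step is a 1,3-shift of a silyl group from nitrogen to oxygen.

Reading the left side atom by atom: N4 carries a methyl group, the silyl group and C1. C1 carries the difluoromethyl group and is double-bonded to O8, and Si5 carries three methyl groups. On the right side, N4 has its methyl group and is double-bonded to C1. C1 still carries the difluoromethyl group, and O8 now links C1 to Si5. The carbon skeleton is the same on both sides, and the silyl group is what has changed its partner.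

Geometry next. The saddle point and the minima on both sides were optimised at B3LYP-D3(BJ)/def2-SVP. The other two levels, B3LYP/6-31G(d) and ωB97M-V/def2-TZVP, are single points on those geometries.

Questions for later me. How high is the barrier for taking silicon from N4 to O8? How far does that number differ from level to level? And what energy separates the two sides of the step?

Convention for these notes: the level is B3LYP-D3(BJ)/def2-SVP in the gas phase and the energies are given in electronic energy, unless something else is named; a barrier is counted from the reactant at its lowest located minimum.

Shifts come ahead of the barriers themselves. Take first the level whose name begins like that of the geometry's own level.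

Going from B3LYP-D3(BJ)/def2-SVP to B3LYP/6-31G(d)//B3LYP-D3(BJ)/def2-SVP, in electronic energy in the gas phase, lowers the barrier, counted from the reactant at its lowest located minimum, by 1.9 kcal/mol.

Now the level whose name differs throughout.

Going from B3LYP-D3(BJ)/def2-SVP to ωB97M-V/def2-TZVP//B3LYP-D3(BJ)/def2-SVP, in electronic energy in the gas phase, lowers the barrier, counted from the reactant at its lowest located minimum, by 1.9 kcal/mol.

Next, the barriers themselves, with the geometry's own level at the head of the list and the other two in the same order as the shifts.

On the geometries optimised at B3LYP-D3(BJ)/def2-SVP, the saddle point's and those of the minima on both sides, the barrier in electronic energy above the reactant at its lowest located minimum in the gas phase comes to 20.5 kcal/mol at B3LYP-D3(BJ)/def2-SVP, 18.6 kcal/mol at B3LYP/6-31G(d) and 18.6 kcal/mol at ωB97M-V/def2-TZVP.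

That leaves the energy between the two sides, taken in the same order of levels. The calculation comes to a reaction energy of 4.4 kcal/mol in electronic energy between the separate, relaxed molecules of the two sides at B3LYP-D3(BJ)/def2-SVP in the gas phase. Next comes a reaction energy of 1.2 kcal/mol in electronic energy between the separate, relaxed molecules of the two sides at B3LYP/6-31G(d)//B3LYP-D3(BJ)/def2-SVP in the gas phase. The last entry in my notes is a reaction energy of 2.7 kcal/mol in electronic energy between the separate, relaxed molecules of the two sides at ωB97M-V/def2-TZVP//B3LYP-D3(BJ)/def2-SVP in the gas phase.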